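`[CH3:8][OH:6].C/[N:9]=[CH:4]/CCC#N>>[CH2:8]=[O:6].C[NH:9][CH2:4]CCC#N`

`[CH3:8][OH:6].CC(C)(C)C/[CH:4]=[N:9]/C>>[CH2:8]=[O:6].CC(C)(C)C[CH2:4][NH:9]C`

The pair shown is made of two reactions of a single class: from left to right as drawn, an uncatalysed transfer of two hydrogens from an alcohol to an imine each time.

The single change between the two structures is one group: the cyanomethyl member bears a cyanomethyl group at the position where the tert-butyl member bears a tert-butyl group. On the left-hand side of each reaction stand methanol and an imine, with C4 doubly bonded to N9 and a methyl group on N9. On the right-hand side stand formaldehyde and a secondary amine, in which C4 has become a methylene carbon and N9 carries a hydrogen. Two bonds are present on the right-hand side that are absent on the left-hand side: H8-C4, with the former H8 now on C4, and H6-N9, with the former H6 now on N9. Two are gone: H8-C8 and O6-H6. C8-O6 rises to a double bond, and C4-N9 drops to a single bond. The changed group stands on neither C4 nor any other atom whose bonds change, and it is further off than the next position: a methylene carbon lies between the group and C4. That placing is the same on the left-hand side and on the right-hand side of each member.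

At neither level is a structure relaxed again: reactants and products stand as optimised at B3LYP-D3(BJ)/def2-SVP; either member's reaction energy is a difference between the separate, relaxed molecules of the two sides: right-hand side less left-hand side; gas phase and electronic energy are common to the four reaction energies; two reaction energies within 1.0 kcal/mol of each other are too close to call; otherwise the more negative one is named as the lower.

The cyanomethyl member has a reaction energy of -1.1 kcal/mol at B3LYP-D3(BJ)/def2-SVP, the tert-butyl member one of 0.0 kcal/mol: the cyanomethyl member is lower in reaction energy by 1.1 kcal/mol.

The cyanomethyl member's reaction energy at ωB97M-V/def2-TZVP amounts to 0.3 kcal/mol, the tert-butyl member's to 2.5 kcal/mol; the two differ by 2.2 kcal/mol, with the cyanomethyl member the lower.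

Subtracting the cyanomethyl member's reaction energy from the tert-butyl member's gives the energy of a formal exchange: the tert-butyl member's reaction forwards, the cyanomethyl member's backwards.

On going from B3LYP-D3(BJ)/def2-SVP to ωB97M-V/def2-TZVP the reaction energy of the cyanomethyl member shifts by +1.4 kcal/mol, the one of the tert-butyl member by +2.5 kcal/mol; that takes the difference from +1.1 kcal/mol to +2.2 kcal/mol: a change of 1.1 kcal/mol.

Within the class (166 counted pairs from 154 reactions), signs aside, the median is 1.7 kcal/mol for a reaction energy's shift and 0.7 kcal/mol for a difference's change, and 1.3 kcal/mol bounds the change in eight pairs out of ten; 111 pairs can be ranked at B3LYP-D3(BJ)/def2-SVP, and at ωB97M-V/def2-TZVP the ranking is unchanged in 106, reversed in none and lost, as too close, in 5; that count includes this pair.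

For one more pair from the class, no correction is applied: the difference at B3LYP-D3(BJ)/def2-SVP is taken over at ωB97M-V/def2-TZVP, and eight times out of ten that misses by 1.3 kcal/mol or less; the ranking is kept in 106 of 111 ranked pairs; for a single reaction energy the median shift is 1.7 kcal/mol, two times the difference's 0.7 kcal/mol or more; what is measured is the change of level, not the error of either level.

The rule, applied to this pair, misses by 1.1 kcal/mol, within the 1.3 kcal/mol allowed; the cyanomethyl member stays the lower member, at B3LYP-D3(BJ)/def2-SVP and at ωB97M-V/def2-TZVP.

How often such an estimate holds was counted on some computed cases of the class; for further cases it may hold less often.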